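At the reactant end of the path stand two molecules, and each still has all its bonds as drawn on the left of the step `C[C:2]#[N+:9][S-:4].C1C[C:8](=[O:7])C1>>C[C:2]1=[N:9][S:4][C:8]2(CCC2)[O:7]1`. As drawn, from left to right, this step is a 1,3-dipolar cycloaddition of a nitrile sulfide to a carbonyl group.

The left partner is `C[C:2]#[N+:9][S-:4]`. A methyl group sits on C2, C2 is joined by a triple bond to N9, and N9 is joined to S4. N9 carries a formal positive charge and S4 a formal negative one. The other partner, `C1C[C:8](=[O:7])C1`, is a four-membered carbon ring with a carbonyl group. In that group, the ring carbon C8 holds O7 by a double bond.

Now read across to the right side. The product `C[C:2]1=[N:9][S:4][C:8]2(CCC2)[O:7]1` holds a five-membered ring and a four-membered ring, and the two rings share one carbon atom. The formal charges of the left side are gone. Two new bonds form: C2-O7 forms, and S4-C8 forms. O7-C8 drops to a single bond. C2-N9, drawn triple on the left, is drawn double on the right. The methyl group stays on C2, and the ring carbons other than C8 keep their neighbours. The atoms to keep in view from here on are C2, O7, S4 and C8.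

Following the path calls for a common footing for its energies and a meaning for its bond orders. What follows is electronic energy at B3LYP-D3(BJ)/def2-SVP in the gas phase wherever nothing else is named, with each barrier counted from the complex of the two partners. Charges are IAO charges and bond orders are Wiberg bond orders in the IAO basis.

Where along the path does the transition state lie? The transition state comes at 46% of the stretch of the path in which the bonds change. Look there at the two pairs C2 with O7 and S4 with C8: at 46% of the stretch of the path in which the bonds change the electronic energy at B3LYP-D3(BJ)/def2-SVP in the gas phase is 15.5 kcal/mol above the complex of the two partners, with C2-O7 at 1.93 Å (bond order 0.32), S4-C8 at 2.55 Å (0.37). The path runs in one stage.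

How far have the bond changes come at this transition state? Judged by how far the bond changes have come, the transition state is early.

And how high does the path reach? The climb comes out as a barrier of 15.5 kcal/mol in electronic energy above the complex of the two partners at B3LYP-D3(BJ)/def2-SVP in the gas phase. Beside it stands a barrier of 15.8 kcal/mol in electronic energy above the complex of the two partners at ωB97M-V/def2-TZVP//B3LYP-D3(BJ)/def2-SVP in the gas phase.

What do C2-O7 and S4-C8 look like once the transition state lies behind them? At 77% of the stretch of the path in which the bonds change the electronic energy at B3LYP-D3(BJ)/def2-SVP in the gas phase is 0.4 kcal/mol above the complex of the two partners, with C2-O7 at 1.54 Å (bond order 0.82), S4-C8 at 2.30 Å (0.71). At 77% of that stretch the path is not yet at its end: the energy there lies 20.2 kcal/mol above the minimum at the product end of the path. For the step as a whole, the calculation gives a -19.8 kcal/mol reaction energy in electronic energy between the minima at the two ends of the path at B3LYP-D3(BJ)/def2-SVP in the gas phase. B3LYP-D3(BJ)/def2-SVP puts this step's reaction energy too high: on the same geometries ωB97M-V/def2-TZVP gives -28.5 kcal/mol.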